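On seeing the structures the forecaster thought of a ketene closing onto an aldehyde carbonyl to give a four-membered lactone. Partner A is `CO[C:3](C)=[C:7]=O`, which bears C3 and C7, and partner B is `[O:6]=[CH:1]C(F)(F)F`, which bears C1 and O6. C3 carries the methoxy and methyl groups and is double-bonded to C7, which also holds a terminal oxygen. C1 carries the trifluoromethyl group and a hydrogen and is double-bonded to O6. The drawn product has a four-membered ring. C3-C1 and C7-O6 are the two bonds that form.

The forecaster reasoned that the methoxy group would push electron density into C3 and make it the nucleophilic end, but it mistook the cause: C3 is the nucleophilic end through donation from the ketene's terminal oxygen, not from the methoxy group. It reasoned that C7 would stay electrophilic. The trifluoromethyl group should make C1 a strong electrophile, and O6 should be a weak nucleophile. The forecaster concluded that C3 would attack C1 and that the oxygen would close onto C7 later. It expected the forming carbon-carbon bond to be the shorter of the two at the saddle point, with the carbon-oxygen bond stretched further. The forecaster judged that both bonds would still be extended well past their lengths in the product ring and that the transition state would be central. The forecaster reasoned that an electron-rich partner meeting an electron-poor one would leave a small orbital gap. It expected that gap to help the barrier, though the entropy lost in joining up should still cost something. The forecaster inferred a free-energy barrier from those two points.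

Now to what the calculation holds. The path has a single stage, and its saddle point carries a single imaginary frequency of 357i cm-1. On the orbitals of the two partners, the gap from the HOMO of partner B to the LUMO of partner A at B3LYP-D3(BJ)/def2-SVP, 6.8 eV, is larger than the gap from the HOMO of partner A to the LUMO of partner B at B3LYP-D3(BJ)/def2-SVP, 3.2 eV. Energies are given in free energy (low modes after Grimme, 1 M) at M06-2X/def2-TZVP//B3LYP-D3(BJ)/def2-SVP in the gas phase, unless something else is named, and a barrier is counted from the complex of the two partners. Start with what it costs to reshape the two partners: the electronic distortion energy of partner B at B3LYP-D3(BJ)/def2-SVP in the gas phase, 7.3 kcal/mol, is smaller than that of partner A, 15.8 kcal/mol. Their contact brings an electronic interaction energy of -15.4 kcal/mol between the two distorted partners at the transition state at B3LYP-D3(BJ)/def2-SVP in the gas phase. Anyone picking a solvent will ask about the medium next. Going from the gas phase to the SMD (solvation model based on density) continuum model of acetonitrile at B3LYP-D3(BJ)/def2-SVP, in electronic energy, raises the barrier, counted from the separated molecules, by 1.1 kcal/mol. Going from the gas phase to the SMD (solvation model based on density) continuum model of toluene at B3LYP-D3(BJ)/def2-SVP, in electronic energy, moves the barrier, counted from the separated molecules, by 0.9 kcal/mol, which counts as about the same. Now the free-energy climb from the complex. The barrier in free energy (low modes after Grimme, 1 M) above the complex of the two partners in the gas phase, always with the saddle point and the minima on both sides as optimised at B3LYP-D3(BJ)/def2-SVP, comes to 18.4 kcal/mol at B3LYP-D3(BJ)/def2-SVP, 16.8 kcal/mol at B3LYP-D3(BJ)/6-31G(d), 16.6 kcal/mol at PBE0-D3(BJ)/def2-SVP, 20.8 kcal/mol at ωB97X-D/def2-SVP and 22.0 kcal/mol at M06-2X/def2-TZVP. The blind forecast of 21.0 kcal/mol for the barrier in free energy (low modes after Grimme, 1 M) above the complex of the two partners at M06-2X/def2-TZVP//B3LYP-D3(BJ)/def2-SVP in the gas phase was 1.0 kcal/mol too low, which counts as a hit. For the whole step the calculation gives a -35.9 kcal/mol reaction energy in free energy (low modes after Grimme, 1 M) between the minima at the two ends of the path at M06-2X/def2-TZVP//B3LYP-D3(BJ)/def2-SVP in the gas phase.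

Then the geometry. The optimised structure has C3-C1 measuring 2.20 Å at the transition state, against C3-C1 measuring 1.57 Å at the product end of the path. The blind forecast of 2.05 Å for C3-C1 at the transition state was 0.15 Å too short, which counts as a hit. The ring's other new bond shows C7-O6 measuring 2.15 Å, against C7-O6 measuring 1.38 Å at the product end of the path. The blind forecast of 2.28 Å for C7-O6 at the transition state was 0.13 Å too long, which counts as a hit. As for the motion across the top, C3-C1 makes up 28% of the stretching of the two forming bonds in the imaginary mode, and C7-O6 makes up 72% of the stretching of the two forming bonds in the imaginary mode.

Bond orders are Wiberg bond orders in the IAO basis and charges are IAO charges, at B3LYP-D3(BJ)/def2-SVP. How much charge has crossed between the partners? Partner A has given up 0.25 e of charge at the transition state, and partner B has taken up 0.25 e of charge at the transition state. How far have the new bonds come? The calculation has a bond order of 0.30 for C3-C1 at the transition state and a bond order of 0.22 for C7-O6. The other two changing bonds stand at a bond order of 1.26 for C3-C7 and a bond order of 1.51 for C1-O6. Measured along the way to the product, C3-C1 has covered 31% of the way to its product bond order, and C7-O6 has covered 21% of the way to its product bond order. The two forming bonds have made 26% of their change in bond order on average. The blind forecast that the transition state would be central does not hold: the saddle point is early.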